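Take nothing on trust, and start with what the drawing itself allows. On one side stands `CC[C:4]#[N+:5][O-:1]`: C4 carries an ethyl group and a triple bond to N5, and N5, with a formal plus charge, carries O1, with a formal minus charge. On the other side stands `CCOC(=O)[C:8]#[CH:9]`: C8 carries the ethyl ester group, C9 carries a single hydrogen, and a triple bond joins the two carbons. The whole change as drawn is `CC[C:4]#[N+:5][O-:1].CCOC(=O)[C:8]#[CH:9]>>CCOC(=O)[c:8]1[c:4](CC)[n:5][o:1][cH:9]1`. As drawn, from left to right, this step is a 1,3-dipolar cycloaddition of a nitrile oxide to an alkyne.

Check the drawing atom by atom. Every atom of both partners reappears in the product. The drawn product holds a ring of five atoms. Going round it, one meets C8, C4, N5, O1 and C9. The labels fix which atom meets which: C4, the carbon with the ethyl group, pairs with C8, the carbon with the ester group, and O1 pairs with C9, the carbon with the hydrogen. Two new bonds close the ring, C4-C8 and O1-C9. The ethyl and ester groups end up on neighbouring ring atoms. The links N5-O1, C4-N5 and C8-C9 are present on both sides of the drawing.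

Distances and energies lie outside a drawing. They come from the calculation, and its terms must be stated. Unless something else is named, an energy here is an electronic energy at B3LYP-D3(BJ)/def2-SVP in the gas phase and a barrier is counted from the complex of the two partners. The charges are IAO charges and the bond orders are of Wiberg's kind, in the IAO basis.

How far apart are C4 and C8, and O1 and C9, when the stretch of changing bonds opens? At 1% of the stretch of the path in which the bonds change, the electronic energy at B3LYP-D3(BJ)/def2-SVP in the gas phase is 9.9 kcal/mol above the complex of the two partners, with C4-C8 at 2.61 Å (bond order 0.05), O1-C9 at 2.45 Å (0.08).

Keep those four atoms in view, for the saddle point between them has yet to be placed. Where on the stretch does the transition state lie? The transition state comes at 28% of the stretch of the path in which the bonds change. How high does it stand? The calculation puts the climb at a barrier of 15.6 kcal/mol above the complex of the two partners, in electronic energy at B3LYP-D3(BJ)/def2-SVP in the gas phase. Beside it stands a barrier of 17.1 kcal/mol above the complex of the two partners, in electronic energy at ωB97M-V/def2-TZVP//B3LYP-D3(BJ)/def2-SVP in the gas phase. And how far have the bonds come at that saddle point? Judged by how far the bond changes have come at the transition state, 20% on average (under 40% early, over 60% late), the transition state is early; the per cent of the stretch says where it lies on the way, which is another measure. Along the path the bonds change in one stage.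

Return now to C4-C8 and O1-C9 and test them once again. What lengths and bond orders do they reach towards the close of the stretch? At 98% of the stretch of the path in which the bonds change, the electronic energy at B3LYP-D3(BJ)/def2-SVP in the gas phase is 62.0 kcal/mol below the complex of the two partners, with C4-C8 at 1.51 Å (bond order 1.14), O1-C9 at 1.41 Å (1.11). At 98% of that stretch the path is not yet at its end: the energy there lies 17.4 kcal/mol above the minimum at the product end of the path. The calculation gives a -79.4 kcal/mol reaction energy between the minima at the two ends of the path, in electronic energy at B3LYP-D3(BJ)/def2-SVP in the gas phase.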